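In the reaction `O=C[c:6]1[cH:1][cH:5]o[cH:8]1.FC[CH:4]=[O:2]>>O=C[C:6]1=[CH:1][C@H:5]2O[C@@H:8]1[O:2][C@H:4]2CF`, a formyl group sits on C6 of the five-membered ring. C6 is bonded to C8 and to C1. C8 also carries the ring oxygen, and C5 links that oxygen to C1. The formyl group therefore stands next to C8, one of the two ring carbons that take up a new bond; C5, the other, lies one atom further along the ring from C6. The partner is an aldehyde: C4 carries the carbonyl oxygen O2, one hydrogen and a fluoromethyl group. As drawn, from left to right, this step is a hetero-Diels-Alder reaction of a diene with a heterodienophile. The drawn product shows that two bonds form, C5-C4 and C8-O2. C1-C6 rises to a double bond, while C5-C1, C6-C8 and C4-O2 each drop to a single bond. At the saddle point the reacting atoms form a ring of six atoms, and its shape is endo.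

The saddle point and the minima on both sides were optimised at B3LYP-D3(BJ)/def2-SVP, and each further level named below is a single point on those geometries. How high does this saddle point lie, what does the reaction energy come to, and by how much do these numbers differ from level to level? Here the level is B3LYP-D3(BJ)/def2-SVP in the gas phase, energies are told in electronic energy and a barrier is measured from the separated molecules, save where something else is named. The calculation gives a 20.8 kcal/mol barrier above the separated molecules, in electronic energy at B3LYP-D3(BJ)/def2-SVP in the gas phase. For the whole step it finds a reaction energy that comes to 3.5 kcal/mol between the separate, relaxed molecules of the two sides, in electronic energy at B3LYP-D3(BJ)/def2-SVP in the gas phase.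

The next three levels keep one functional and change the basis set. The first of these yields a 19.4 kcal/mol barrier above the separated molecules, in electronic energy at M06-2X/6-31G(d)//B3LYP-D3(BJ)/def2-SVP in the gas phase. For the whole step it has a reaction energy that comes to -3.5 kcal/mol between the separate, relaxed molecules of the two sides, in electronic energy at M06-2X/6-31G(d)//B3LYP-D3(BJ)/def2-SVP in the gas phase. With B3LYP-D3(BJ)/def2-SVP as the reference, M06-2X/6-31G(d)//B3LYP-D3(BJ)/def2-SVP gives a barrier, counted from the separated molecules, that is 1.4 kcal/mol lower, in electronic energy in the gas phase. The second carries a 22.2 kcal/mol barrier above the separated molecules, in electronic energy at M06-2X/6-311+G(d,p)//B3LYP-D3(BJ)/def2-SVP in the gas phase. Alongside it stands a reaction energy that comes to 0.3 kcal/mol between the separate, relaxed molecules of the two sides, in electronic energy at M06-2X/6-311+G(d,p)//B3LYP-D3(BJ)/def2-SVP in the gas phase. With B3LYP-D3(BJ)/def2-SVP as the reference, M06-2X/6-311+G(d,p)//B3LYP-D3(BJ)/def2-SVP gives a barrier, counted from the separated molecules, that is 1.4 kcal/mol higher, in electronic energy in the gas phase. The third returns a 23.5 kcal/mol barrier above the separated molecules, in electronic energy at M06-2X/def2-TZVP//B3LYP-D3(BJ)/def2-SVP in the gas phase. Its figure for the whole step is a reaction energy that comes to 1.5 kcal/mol between the separate, relaxed molecules of the two sides, in electronic energy at M06-2X/def2-TZVP//B3LYP-D3(BJ)/def2-SVP in the gas phase. With B3LYP-D3(BJ)/def2-SVP as the reference, M06-2X/def2-TZVP//B3LYP-D3(BJ)/def2-SVP gives a barrier, counted from the separated molecules, that is 2.7 kcal/mol higher, in electronic energy in the gas phase.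

One level remains, with a different functional. This single point delivers a 21.9 kcal/mol barrier above the separated molecules, in electronic energy at ωB97X-D/def2-SVP//B3LYP-D3(BJ)/def2-SVP in the gas phase. It pairs that barrier with a reaction energy that comes to -0.3 kcal/mol between the separate, relaxed molecules of the two sides, in electronic energy at ωB97X-D/def2-SVP//B3LYP-D3(BJ)/def2-SVP in the gas phase. With B3LYP-D3(BJ)/def2-SVP as the reference, ωB97X-D/def2-SVP//B3LYP-D3(BJ)/def2-SVP gives a barrier, counted from the separated molecules, that is 1.1 kcal/mol higher, in electronic energy in the gas phase.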